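`C[C:6]([CH:3]=[CH2:2])=[CH2:1].C1CC1[CH:7]=[O:4]>>C[C:6]1=[CH:3][CH2:2][C@H:7](C2CC2)[O:4][CH2:1]1`

`O=C[C:6]([CH:3]=[CH2:2])=[CH2:1].C1CC1[CH:7]=[O:4]>>O=C[C:6]1=[CH:3][CH2:2][C@H:7](C2CC2)[O:4][CH2:1]1`

One class holds both reactions shown: taken from left to right as drawn, either one is a hetero-Diels-Alder reaction of a diene with a heterodienophile.

The methyl member and the formyl member use one and the same partner, the aldehyde that carries a cyclopropyl group on C7. On the left-hand side of each reaction stand two separate molecules: that aldehyde, with its double bond between C7 and O4, and a diene, with double bonds at C6-C1 and C2-C3 joined by the single bond C3-C6. On the right-hand side stands one molecule, a six-membered ring made of C1, C6, C3, C2, C7 and O4. The right-hand side has two bonds that the left-hand side lacks: C2-C7 forms, and C1-O4 forms. C7-O4 drops to a single bond, C2-C3 drops to a single bond, C6-C1 drops to a single bond, and C3-C6 rises to a double bond. The one group that is changed stands on C6: a methyl group in the methyl member, a formyl group in the formyl member. On the left-hand side it sits on an inner carbon of the diene; on the right-hand side it sits on a ring carbon of the new double bond. Either way it sits on an atom whose bonds change. The new bonds end at C1, C2, C7 and O4, and C1 is the neighbour of C6.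

A difference of 1.0 kcal/mol or less is too close to call; above that, the lower reaction energy is the more negative or less positive one; gas phase and electronic energy are common to the four reaction energies; both reaction energies are defined alike: the difference between the separate, relaxed molecules of the two sides, with the left-hand side subtracted; structures are not part of the comparison: reactants and products are those optimised at B3LYP-D3(BJ)/def2-SVP for both levels.

For the reaction energy at M06-2X/def2-TZVP the calculation returns -24.6 kcal/mol for the methyl member and -28.4 kcal/mol for the formyl member: the formyl member is lower in reaction energy by 3.8 kcal/mol.

At ωB97M-V/def2-TZVP the reaction energy of the methyl member is -24.7 kcal/mol and that of the formyl member -28.3 kcal/mol; the difference comes to 3.6 kcal/mol, and the lower value belongs to the formyl member.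

The formyl member's reaction energy less the methyl member's equals the energy of an exchange on paper, in which the formyl member's reaction runs forwards and the methyl member's backwards.

Putting ωB97M-V/def2-TZVP in place of M06-2X/def2-TZVP shifts the methyl member's reaction energy by -0.1 kcal/mol and the formyl member's by +0.1 kcal/mol; with its sign, the difference is -3.8 kcal/mol before and -3.6 kcal/mol after the change, 0.2 kcal/mol apart.

From 530 reactions of this class 527 pairs were formed and counted: this change of level shifts a reaction energy by 0.7 kcal/mol and the difference within a pair by 0.2 kcal/mol, median sizes; in eight pairs out of ten the difference changes by at most 0.5 kcal/mol; a lower member can be named at M06-2X/def2-TZVP in 373 pairs: at ωB97M-V/def2-TZVP the same member is lower in 354, the other in none, and the call is too close in 19; that count includes this pair.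

Given a further pair from this class, estimate the difference at ωB97M-V/def2-TZVP by the one at M06-2X/def2-TZVP; eight times out of ten the two lie within 0.5 kcal/mol; in 354 of the 373 ranked pairs the lower member stays the same; single reaction energies are shifted at least twice as much, 0.7 kcal/mol against 0.2 kcal/mol in the median; the accuracy of either level is not what these counts test.

The rule, applied to this pair, misses by 0.2 kcal/mol, within the 0.5 kcal/mol allowed; the formyl member stays the lower member, at M06-2X/def2-TZVP and at ωB97M-V/def2-TZVP.

How often such an estimate holds was counted on some computed cases of the class; for further cases it may hold less often.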